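In `C[Si](C)(C)Oc1cc[n:9][c:5]([N:2]=[N+:3]=[N-:7])c1>>C[Si](C)(C)Oc1cc[n:9]2[c:5](c1)[n:2][n:3][n:7]2`, a pyridine ring carries an azide group on C5, the carbon next to the ring nitrogen N9, and a trimethylsilyloxy group on the ring carbon opposite N9, one ring carbon away from C5. As drawn, from left to right, this step is an azide-tetrazole ring closure. The azide group is a chain of three nitrogens: N2 is bonded to C5, N3 in the middle bears a formal positive charge, and the terminal N7 bears a formal negative charge. N9 carries no substituent in the reactant and has two neighbours, C5 and a ring carbon. One new bond forms, N9-N7, between the end of the chain and the ring nitrogen. It closes a five-membered ring of N9, C5, N2, N3 and N7, which shares C5 and N9 with the six-membered ring. C5-N2, a single bond in the reactant, gains double-bond character. N3-N7, drawn double in the reactant, becomes a bond of the new ring. The product as drawn carries no formal charge on any atom, and N9 has three neighbours. One level serves throughout, B3LYP-D3(BJ)/def2-SVP, and the energies are electronic; as its zero a barrier has the reactant at its lowest located minimum; nothing was optimised in a solvent model: the gas-phase geometries are kept, and the energy in such a model is computed on them as they are. This step's barrier is 20.1 kcal/mol in the gas phase and 18.9 kcal/mol in a conductor-like polarizable continuum model of acetonitrile: the change of medium shifts the barrier by -1.2 kcal/mol. Among the steps counted for the class, 414 in all, this change of medium moves the barrier by -1.2 kcal/mol in the median; -1.8 kcal/mol to -0.5 kcal/mol covers eight of ten steps; this step is one of the counted; it lies within that span. As for a further step of this class, take 1.2 kcal/mol off the value in the gas phase, and the result estimates that step's barrier in the conductor-like model of acetonitrile; the margin on that is 0.7 kcal/mol (so far does the span reach from its median); the margin is on the shift alone, not on how true the continuum model is; the margin of this class is larger than half of its median shift (0.7 kcal/mol against 1.2 kcal/mol): in eight of ten counted steps the barrier shifts the same way, by -1.8 kcal/mol at one end and -0.5 kcal/mol at the other. Put to this step, the rule gives 20.1 kcal/mol less 1.2 kcal/mol, or 18.9 kcal/mol: to the tenth the barrier computed in the conductor-like model of acetonitrile; had nothing been taken off, 1.2 kcal/mol would lie between the two.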